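On the drawing `[CH3:4][OH:3].CCC[CH:8]=[O:5]>>[CH2:4]=[O:3].CCC[CH2:8][OH:5]`, C4 of methanol bears three hydrogens, H4 among them, and the hydroxyl oxygen O3, which carries H3. In butanal, the carbonyl carbon C8 bears one hydrogen and a propyl chain, and is double-bonded to O5.

As drawn, from left to right, this step is an uncatalysed transfer of two hydrogens from an alcohol to a carbonyl group.

H4 passes from C4 to C8: the H4-C4 bond breaks and the new H4-C8 bond forms. H3 passes from O3 to O5: the O3-H3 bond breaks and the new H3-O5 bond forms. The C4-O3 bond rises to a double bond, and the C8-O5 bond drops to a single bond. The products are formaldehyde, in which C4 bears two hydrogens, and butanol, in which C8 bears two hydrogens and the propyl chain, and O5 bears the former H3.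

The level is B3LYP-D3(BJ)/def2-SVP throughout, and the kind of energy is electronic; every barrier is taken from the separated molecules; no structure was relaxed in a solvent model: each such model acts on the gas-phase geometries as they are. This step has a barrier of 23.1 kcal/mol in the gas phase and one of 24.2 kcal/mol in a conductor-like polarizable continuum model of toluene, and the shift is +1.1 kcal/mol. Across the 249 steps counted in this class, a median shift of +1.4 kcal/mol is found, and a span of +1.0 kcal/mol to +1.7 kcal/mol for eight of ten; this step, itself counted, lies within that span. For a further step that belongs to this class, add 1.4 kcal/mol to the value in the gas phase, and the result estimates that step's barrier in the conductor-like model of toluene, plus or minus 0.4 kcal/mol (so far does the span reach from its median); the margin is on the shift alone, not on how true the continuum model is. For the step at hand, 23.1 kcal/mol plus 1.4 kcal/mol gives 24.5 kcal/mol; the calculation in the conductor-like model of toluene gives 24.2 kcal/mol, a distance of 0.3 kcal/mol, inside the margin; with nothing added the gap would be 1.1 kcal/mol. This step's gas-phase barrier is better taken from ωB97M-V/def2-TZVP, which on the same geometries gives 31.4 kcal/mol.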